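The forecaster had before it the reactant `C[CH:2]([OH:3])[CH:4](N)[CH:1]=O`, the two products `C/[CH:2]=[CH:4]/N` and `O=[CH:1][OH:3]`, and the list of bonds that change. It had no geometry of the saddle point and no energy.

What do the drawings alone say? In the reactant O3 is bonded to C2, and C4 bears the amino group and the aldehyde carbon C1. In the products O3 is bonded to C1. So C1-O3 forms, C4-C1 breaks, C2-O3 breaks, and C2-C4 rises to a double bond. The reacting atoms C1, C4, C2 and O3 make a ring of four atoms at the transition state.

How high would the barrier be? The forecaster reasoned that a four-centre rearrangement is geometrically awkward and electronically poorly matched. It thought that the aldehyde carbon would take up the oxygen readily and that this would ease the cost. The forecaster argued that two sigma bonds break against one that forms, so the barrier was expected to stay high.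

What of the lengths? The forecaster expected the new C1-O3 contact to be long, since it thought that an oxygen binds to a carbonyl carbon at a long distance while the tetrahedral shape is incomplete. It reasoned that the amino group makes the cleavage of C4-C1 easy, so this bond should be considerably stretched.

Where would the transition state lie? The forecaster pictured the forming bond and the breaking bonds each at about the middle of their change, so it expected a central transition state.

The saddle point and the energies are the RGD1 data set's: electronic energies at B3LYP-D3/TZVP in the gas phase, each side as the set optimised it, each molecule on its own. The set assigned the saddle point to this reaction with a trained classifier and reports no path followed from it at a DFT level. Bond orders (Wiberg, IAO basis) and IAO charges are ours, at B3LYP-D3(BJ)/def2-SVP on the set's geometries.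

How long is the new bond at the saddle point? The optimised structure has C1-O3 at 1.67 Å at the transition state, with a bond order of 0.60 for C1-O3. For this distance, the forecast of 1.90 Å for C1-O3 is 0.23 Å longer than the calculated value.

What of the carbon-carbon bond that breaks? The same geometry shows C4-C1 at 1.76 Å and a bond order of 0.62 for C4-C1. The forecast of 2.10 Å for C4-C1 is 0.34 Å longer than the calculated value.

And the other two ring bonds? The calculation finds C2-O3 at 2.02 Å, with a bond order of 0.34 for C2-O3, and beside it a bond order of 1.22 for C2-C4.

How far has each bond come? In shares of the change in bond order, C1-O3 has made 54% of its change in bond order, C4-C1 has made 36% of its change in bond order, and C2-O3 has made 65% of its change in bond order. The three forming and breaking bonds have made 52% of their change in bond order on average. On the place of the saddle point between the two sides, the blind forecast that the transition state would be central holds: the saddle point is central.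

How do the two sides compare in energy? The products give a reaction energy that comes to 3.7 kcal/mol. The way back has a reverse barrier of 51.8 kcal/mol above the separate products.

How high is the forward climb? It comes out as a barrier of 55.4 kcal/mol above the reactant. Set beside this number, the blind forecast of 55.0 kcal/mol for the barrier lies 0.4 kcal/mol under the calculated value and counts as a hit.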